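The bonds that have to be made and broken are named by the atom labels of the reaction: `C[C:1](=[O:6])[CH:2]=[C:5]=[O:9].FC[C:7]#[CH:3]>>C[c:1]1[o:6][c:7](CF)[cH:3][c:5](=[O:9])[cH:2]1`. As drawn, from left to right, this step is a [4+2] cycloaddition of an alpha-oxoketene with an alkyne to a 4H-pyran-4-one. O6-C7 and C5-C3 are the two bonds to be made, and no bond has to be broken outright: every atom linked on the left remains linked to the same partner on the right. One molecule on the left, `C[C:1](=[O:6])[CH:2]=[C:5]=[O:9]`, is a ketene that bears an acetyl group on C2; O6 is the acetyl oxygen, C1 carries the methyl group, and C5 is the ketene carbon that ends in O9. The other, `[CH:3]#[C:7]CF`, is a terminal alkyne, with a hydrogen on C3 and a fluoromethyl group on C7. The right side holds one molecule, `C[c:1]1[cH:2][c:5](=[O:9])[cH:3][c:7](CF)[o:6]1`, a six-membered ring of O6, C1, C2, C5, C3 and C7, with O9 outside the ring as the carbonyl oxygen on C5. O6-C7 joins the acetyl oxygen to the alkyne carbon that bears the fluoromethyl group. C5-C3 joins the ketene carbon to the terminal alkyne carbon. Drawn with localised bonds, the ring has O6-C1 dropping to a single bond, C1-C2 rising to a double bond, C2-C5 dropping to a single bond, and C7-C3 passing from a triple to a double bond. A reaction energy here is the product side's energy less the reactant side's, taken between the separate, relaxed molecules of the two sides; the level is B3LYP-D3(BJ)/def2-SVP in the gas phase, for geometries and harmonic frequencies too; throughout this class two molecules become one; each species counts as an ideal gas at 1 atm, 298.15 K. The correction of this step is +19.5 kcal/mol: its reaction energy is -65.7 kcal/mol in electronic energy and -46.2 kcal/mol in free energy. By itself the entropy term is +15.5 kcal/mol: of two molecules' translation and rotation only one molecule's is left in the product; the remaining +4.0 kcal/mol of the correction comes from zero-point energy and thermal enthalpy. Over 22,021 computed steps of every class in which two molecules become one (up to 28 non-hydrogen atoms), around a median of +18.1 kcal/mol, four in five of the corrections lie from +16.1 kcal/mol to +19.7 kcal/mol; without a class to go by, the estimate is the electronic reaction energy plus 18.1 kcal/mol, give or take 2.0 kcal/mol. The margin is too narrow for some kinds of joining, though, whose correction is only about 15 kcal/mol. Narrowed to this class (277 counted steps) the median correction is +18.8 kcal/mol and four in five fall between +17.5 kcal/mol and +20.1 kcal/mol; the step told here stands inside that range. With the class known, add 18.8 kcal/mol to a further step's electronic reaction energy to get the one in free energy, with a margin of 1.3 kcal/mol, as far as that range reaches from the median; it is the correction's spread that the margin measures: how accurate the reaction energy is at this level is another matter. For this step the count of molecules alone leads to -47.6 kcal/mol, the calculation to -46.2 kcal/mol: a gap of 1.4 kcal/mol, inside the count's margin of 2.0 kcal/mol. With the class's median instead, -65.7 kcal/mol plus 18.8 kcal/mol makes -46.9 kcal/mol, 0.7 kcal/mol away from the computed -46.2 kcal/mol, inside the class's margin of 1.3 kcal/mol; the nearer estimate is the class's.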